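Let us start with what stands on the board. The first partner, `N#C[C:8]1=[CH:3]CC[CH:6]=[CH:2]1`, is a six-membered ring with two conjugated double bonds, and the cyano group sits on C8, next to the terminus C3. The other terminus is C6, joined to C2. The second partner, `C=C[CH:7]=[O:4]`, offers its carbonyl group, C7 and O4, and C7 carries a vinyl group. To reach `C=C[C@H:7]1[O:4][C@H:3]2CC[C@@H:6]1[CH:2]=[C:8]2C#N`, C6-C7 forms and C3-O4 forms, while C2-C8 rises to a double bond and C3-C8, C2-C6 and C7-O4 drop to single bonds. The reacting atoms close a ring of six atoms at the saddle point, in the exo shape.

How high is the climb? The forecaster reasoned that the ring already fixes the diene in the shape needed, which should help. It thought that the cyano group pulls electrons out of the diene, and that the carbonyl partner is itself poor in electrons, so the barrier would rise. The forecaster judged a carbonyl group to be a reluctant partner because its pi bond is strong. For the reaction energy it reasoned that the same strong pi bond has to be given up, and it expected the bicyclic ether to release less than an all-carbon case would.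

Now we need a convention: what follows is electronic energy at ωB97M-V/def2-TZVP on geometries from B3LYP-D3(BJ)/def2-SVP in the gas phase wherever nothing else is named, with each barrier counted from the separated molecules. With that fixed, the saddle point gives us a 25.8 kcal/mol barrier in electronic energy above the separated molecules at ωB97M-V/def2-TZVP//B3LYP-D3(BJ)/def2-SVP in the gas phase. On this height, the blind forecast of 27.0 kcal/mol for the barrier in electronic energy above the separated molecules at ωB97M-V/def2-TZVP//B3LYP-D3(BJ)/def2-SVP in the gas phase lies 1.2 kcal/mol over the calculated value and counts as a hit. The blind forecast of -12.0 kcal/mol for the reaction energy in electronic energy between the separate, relaxed molecules of the two sides at ωB97M-V/def2-TZVP//B3LYP-D3(BJ)/def2-SVP in the gas phase lies 6.2 kcal/mol over the calculated value.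

That was one way of quoting the barrier, and we walk on through the kinds of energy. As a first correction, going from electronic energy to electronic energy with zero-point energy at B3LYP-D3(BJ)/def2-SVP in the gas phase raises the barrier, counted from the separated molecules, by 1.9 kcal/mol. For the thermal step, going from electronic energy to enthalpy at B3LYP-D3(BJ)/def2-SVP in the gas phase raises the barrier, counted from the separated molecules, by 1.1 kcal/mol. Next on the board we write a 40.1 kcal/mol barrier in free energy (harmonic, 1 atm) above the separated molecules at ωB97M-V/def2-TZVP//B3LYP-D3(BJ)/def2-SVP in the gas phase. Treating the soft vibrations differently, we get a 40.9 kcal/mol barrier in free energy (low modes after Grimme, 1 atm) above the separated molecules at ωB97M-V/def2-TZVP//B3LYP-D3(BJ)/def2-SVP in the gas phase. The standard state of a free energy for dissolved species is a fixed concentration of one mole per litre for every species, in place of a fixed pressure of gas. Changing to that state leaves us with a 39.0 kcal/mol barrier in free energy (low modes after Grimme, 1 M) above the separated molecules at ωB97M-V/def2-TZVP//B3LYP-D3(BJ)/def2-SVP in the gas phase.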